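Start with what the drawing shows and take nothing else on trust. The reactant is `C1COC([C:3]([S:9][CH2:2][CH:7]=[CH2:6])=[CH2:8])O1`. Sulfur S9 sits between two carbon groups. On one side it is bonded to C3, which carries a double bond to the terminal methylene C8 and also bears a five-membered ring holding two oxygen atoms. On the other side it is bonded to the methylene C2, which is joined to C7, and C7 is doubly bonded to the terminal methylene C6. The product is `C1COC([C:3](=[S:9])[CH2:8][CH2:6][CH:7]=[CH2:2])O1`. There C3 is doubly bonded to S9, still with the oxygen ring attached, and a chain runs from C3 through C8, C6 and C7 to C2, now a terminal methylene.

Comparing the two drawings fixes what has to change. C8-C6 forms. S9-C2 breaks. C3-S9 rises to a double bond, and so does C2-C7. C8-C3 drops to a single bond, and so does C7-C6. The reacting atoms S9, C3, C8, C6, C7 and C2 form a ring of six atoms at the transition state, and its shape in the calculation is a chair.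

What is left open by the drawings? How high is the barrier? Where on the path does the transition state lie? Does the path run in one stage or in several? And how do the lengths and bond orders of C8-C6 and S9-C2 stand at given points on the way?

None of this can be discussed until the conventions are fixed. For the energies, the level is B3LYP-D3(BJ)/def2-SVP in the gas phase and the energies are given in electronic energy, unless something else is named; a barrier is counted from the minimum at the reactant end of the path. For the bonds, the bond orders are of Wiberg's kind, in the IAO basis.

Begin near the reactant end and look at the gap between the two terminal methylene carbons and at the bond from sulfur to C2. In the calculation, 2% into the stretch of the path in which the bonds change, the electronic energy at B3LYP-D3(BJ)/def2-SVP in the gas phase stands at 4.8 kcal/mol above the minimum at the reactant end of the path; C8-C6 is 2.81 Å long (bond order 0.04), S9-C2 is 1.90 Å long (0.90).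

What is the shape of the path from here? The path runs in one stage. Where is its top? According to the computed path, the transition state comes at 50% of the stretch of the path in which the bonds change. How far have the bond changes come there? Judged by how far the bond changes have come, the transition state is central.

For each of the two bonds a sceptic asks for its own midpoint. For the forming bond, C8-C6 reaches half of its change at 53% of the stretch of the path in which the bonds change. For the breaking bond, S9-C2 reaches half of its change at 48% of that stretch.

Next look beyond the top, again at the same two distances and at what energy remains. There, 74% into the stretch of the path in which the bonds change, the electronic energy at B3LYP-D3(BJ)/def2-SVP in the gas phase stands at 9.1 kcal/mol above the minimum at the reactant end of the path; C8-C6 is 1.74 Å long (bond order 0.81), S9-C2 is 2.53 Å long (0.18).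

That leaves the height. The path's own top corresponds to a barrier of 18.0 kcal/mol in electronic energy above the minimum at the reactant end of the path at B3LYP-D3(BJ)/def2-SVP in the gas phase. A single energy on the same geometries with the second method yields a barrier of 24.7 kcal/mol in electronic energy above the minimum at the reactant end of the path at ωB97M-V/def2-TZVP//B3LYP-D3(BJ)/def2-SVP in the gas phase.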